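`CC[S@+:5]([CH2:3][CH3:9])[CH-:4]c1ccncc1`

A: On the drawn ylide, C4 carries a pyridine ring and a formal negative charge. It is bonded to S5, which carries the formal positive charge. S5 also bears two ethyl groups, and C3 and C9 belong to one of them, with C3 on sulfur and H9 on C9.

B: Write the step out.

A: `CC[S@+:5]([CH2:3][CH3:9])[CH-:4]c1ccncc1>>[CH2:9]=[CH2:3].CC[S:5][CH2:4]c1ccncc1`

B: What kind of step is that?

A: As drawn, from left to right, this step is an alpha',beta elimination of a free sulfonium ylide over five centres, the ylide carbon taking the beta hydrogen, giving an alkene and a sulfide.

B: And the bonds?

A: H9-C4 forms, while H9-C9 and C3-S5 break. C9-C3 rises to a double bond.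

B: What would one expect of the barrier from the structures alone?

A: The forecaster reasoned that the pyridyl ring would spread the negative charge on C4 and leave a weak base. The C9-H9 bond should not be acidic, so the transfer of H9 should need a real push. The sulfonium sulfur should be a good leaving group, and that should help. The forecaster judged the height of the barrier from these two features.

B: And the overall energy?

A: The forecaster pictured the ylide as charge-separated and high in energy. Trading one carbon-hydrogen bond for another should be roughly even. Losing the weak C3-S5 bond and gaining a pi bond should leave the step clearly downhill.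

B: How high is the barrier, then?

A: Here the level is ωB97M-V/def2-TZVP//B3LYP-D3(BJ)/def2-SVP in the gas phase, energies are told in electronic energy and a barrier is measured from the reactant at its lowest located minimum, save where something else is named. The calculation gives a 25.1 kcal/mol barrier at ωB97M-V/def2-TZVP//B3LYP-D3(BJ)/def2-SVP in the gas phase, in electronic energy, above the reactant at its lowest located minimum. As to that barrier, the blind forecast of 25.0 kcal/mol for the barrier in electronic energy above the reactant at its lowest located minimum at ωB97M-V/def2-TZVP//B3LYP-D3(BJ)/def2-SVP in the gas phase was 0.1 kcal/mol too low, which counts as a hit.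

B: Go through the other kinds of energy.

A: Next comes a 22.5 kcal/mol barrier at ωB97M-V/def2-TZVP//B3LYP-D3(BJ)/def2-SVP in the gas phase, in electronic energy with zero-point energy, above the reactant at its lowest located minimum. The enthalpy of activation is the heat content of the saddle point minus that of the reactant, with zero-point and thermal terms included. The saddle point then stands at a 22.0 kcal/mol barrier at ωB97M-V/def2-TZVP//B3LYP-D3(BJ)/def2-SVP in the gas phase, in enthalpy, above the reactant at its lowest located minimum.

B: And free energy?

A: The harmonic treatment yields a 23.2 kcal/mol barrier at ωB97M-V/def2-TZVP//B3LYP-D3(BJ)/def2-SVP in the gas phase, in free energy (harmonic, 1 atm), above the reactant at its lowest located minimum. The treatment of the low modes yields a 23.0 kcal/mol barrier at ωB97M-V/def2-TZVP//B3LYP-D3(BJ)/def2-SVP in the gas phase, in free energy (low modes after Grimme, 1 atm), above the reactant at its lowest located minimum.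

B: What do other levels make of the same structures?

A: Keeping the structures of the saddle point and of the minima on both sides as B3LYP-D3(BJ)/def2-SVP gave them, the barrier in electronic energy above the reactant at its lowest located minimum in the gas phase is 15.3 kcal/mol at B3LYP-D3(BJ)/def2-SVP, 18.8 kcal/mol at B3LYP-D3(BJ)/def2-TZVP, 20.6 kcal/mol at M06-2X/6-31G(d), 20.7 kcal/mol at ωB97X-D/6-311+G(d,p) and 25.1 kcal/mol at ωB97M-V/def2-TZVP.

B: And with a continuum around the molecule?

A: At B3LYP-D3(BJ)/def2-SVP, in electronic energy, the SMD (solvation model based on density) continuum model of acetonitrile in place of the gas phase raises the barrier, counted from the reactant at its lowest located minimum, by 4.1 kcal/mol. At B3LYP-D3(BJ)/def2-SVP, in electronic energy, the SMD (solvation model based on density) continuum model of toluene in place of the gas phase raises the barrier, counted from the reactant at its lowest located minimum, by 2.0 kcal/mol.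

B: Where does the step lead?

A: The path ends with a reaction energy of -18.8 kcal/mol at ωB97M-V/def2-TZVP//B3LYP-D3(BJ)/def2-SVP in the gas phase, in electronic energy, between the minima at the two ends of the path. The blind forecast of -20.0 kcal/mol for the reaction energy in electronic energy between the separate, relaxed molecules of the two sides at ωB97M-V/def2-TZVP//B3LYP-D3(BJ)/def2-SVP in the gas phase was 3.7 kcal/mol too low.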